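In `C/[CH:5]=[C:3](\N)[CH:9]=O>>C[CH2:5][C:3](N)=[C:9]=O`, the reactant carries an amino group and a formyl group on the alkene carbon C3, while the other alkene carbon, C5, carries a methyl group and one hydrogen. A carbon-hydrogen bond forms, a carbon-hydrogen bond breaks, a carbon-carbon single bond becomes a double bond and a carbon-carbon double bond becomes a single bond: this step and the other members of its class, steps that start from one molecule, taken from a public data set and computed anew, share this pattern of bonds. For the class it counts which bonds change and which of them share an atom, nothing else in the molecule; no member has more than 8 non-hydrogen atoms.

What is the reactant? It is an open chain of four carbons, an unsaturated aldehyde: the methyl carbon, C5, C3 and C9 stand in a row. The aldehyde carbon C9 bears the oxygen and H9, its one hydrogen, and the amino nitrogen stands on C3, next to it.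

Where does H9 end up? C9-H9 breaks and C5-H9 forms. C5 and C9 are not bonded to each other in the reactant: C3 stands between them.

What happens between the carbons? C3-C9 rises to a double bond and C3-C5 drops to a single bond. At the saddle point the reacting atoms H9, C5, C3 and C9 form a ring of four atoms.

What is new in the product? It is a ketene: C9 now bears no hydrogen, only its oxygen and C3, each by a double bond. C3 bears the amino group and an ethyl group, and C5, the methylene carbon of that ethyl group, bears two hydrogens, one of them H9.

Both barriers count from the minimum at the reactant end of the path, at B3LYP-D3(BJ)/def2-SVP in the gas phase, with geometries and harmonic frequencies of that level; in this class one molecule passes through the saddle point. To the electronic barrier is added the change in zero-point energy, the energy that a molecule's vibrations keep even at absolute zero. This step's barrier: 68.7 kcal/mol in electronic energy, 64.8 kcal/mol with zero-point energy; the correction is -3.9 kcal/mol. -4.1 kcal/mol is the median correction over 194 of the class's steps, and -4.6 kcal/mol to -3.4 kcal/mol holds four in five of them; the step told here lies inside that range. An estimate for a further step of the class: its electronic barrier with 4.1 kcal/mol taken off, give or take 0.7 kcal/mol; at least four counted steps in five bear that out. Here: 64.6 kcal/mol with the median correction, 64.8 kcal/mol by the calculation: 0.2 kcal/mol apart, inside the margin.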